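Which bonds are made and lost in the step `C/[N:1]=[N+:6](\C)[N-:7]C(=O)C(F)(F)F.C[C:5](CC#N)=[CH2:3]>>C[N:1]1[N:6](C)[N:7](C(=O)C(F)(F)F)[C@:5](C)(CC#N)[CH2:3]1`, and what stands at the atoms that react? The step drawn here, read from left to right, is a 1,3-dipolar cycloaddition of an azimine to an alkene.

The azimine `C/[N:1]=[N+:6](\C)[N-:7]C(=O)C(F)(F)F` is an open chain of three nitrogen atoms. Its end atom N1 bears a methyl group, and the middle atom N6 bears another methyl group and the formal positive charge. The other end atom, N7, holds the formal negative charge and bears a trifluoroacetyl group through that group's carbonyl carbon, with the three fluorine atoms on the next carbon along.

The alkene `C[C:5](CC#N)=[CH2:3]` has two unlike ends. C3 is a methylene end with two hydrogens, and C5 carries a methyl group and a cyanomethyl group, with the cyano group one methylene away from C5.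

The product `C[N:1]1[N:6](C)[N:7](C(=O)C(F)(F)F)[C@:5](C)(CC#N)[CH2:3]1` is a single molecule with a five-membered ring of three nitrogen atoms and two carbon atoms. Two bonds form: N1-C3 joins the azimine's methyl-bearing end to the methylene end of the alkene, and N7-C5 joins the acylated end to the carbon with the two substituents. N6 takes no new bond and stands in the ring between N1 and N7. As drawn, N1-N6 drops to a single bond, and C3-C5 drops to a single bond. Neither N6 nor N7 carries a formal charge in the product. C5 is a stereocentre there, drawn as one configuration.

In this class two molecules become one; a reaction energy here is the product side's energy less the reactant side's, taken between the separate, relaxed molecules of the two sides; the level is B3LYP-D3(BJ)/def2-SVP in the gas phase, for geometries and harmonic frequencies too. A correction of +4.6 kcal/mol leads from this step's reaction energy of -46.5 kcal/mol in electronic energy to -41.9 kcal/mol with zero-point energy. Every vibration keeps some energy even at absolute zero, its zero-point energy; two molecules end as one, so free motion has turned into further vibrations, and the product side holds more zero-point energy. Taking every class together, over 22,029 computed steps in which two molecules become one, none larger than 28 non-hydrogen atoms, the correction has a median of +4.5 kcal/mol, and four in five lie between +3.4 kcal/mol and +5.6 kcal/mol; where no class is known, add 4.5 kcal/mol to the electronic reaction energy and keep a margin of 1.1 kcal/mol. That margin comes from the classes counted, most of them cycloadditions, and holds less often outside them. The 232 steps counted for this class have their median correction at +4.6 kcal/mol, and four in five of the corrections lie between +4.2 kcal/mol and +5.1 kcal/mol; the step told here stands inside that range. To estimate the reaction energy with zero-point energy of a further step of this class, add 4.6 kcal/mol to its electronic reaction energy and allow 0.5 kcal/mol (how far that range reaches from its median); the two margins come from how far the corrections scatter; the error of the level itself is in neither. The coarser rule, worked on this step, gives -42.0 kcal/mol where the calculation has -41.9 kcal/mol: 0.1 kcal/mol apart, inside the coarser rule's margin of 1.1 kcal/mol. The class's rule on this step: -46.5 kcal/mol plus 4.6 kcal/mol gives -41.9 kcal/mol, which is the computed value to the tenth; on this step the class's rule is the closer of the two.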